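In `c1ccc(-[c:7]2[n:9][n:8][n:5](-c3ccco3)[n:4]2)cc1` a phenyl group sits on C7, the one carbon of a five-membered ring, and a furan ring, joined through the carbon next to its oxygen, sits on N5, one of the four ring nitrogens. C7 and N5 stand apart in the ring: N4 lies between them on one side, and N9 and N8 lie between them on the other. The atoms N4, N8 and N9 carry no substituent. Going round the ring, the order is C7, N9, N8, N5, N4, and N4 closes back onto C7.

The change as drawn is `c1ccc(-[c:7]2[n:9][n:8][n:5](-c3ccco3)[n:4]2)cc1>>c1ccc([C:7]#[N+:4][N-:5]c2ccco2)cc1.[N:9]#[N:8]`.

Setting the two sides against each other, the ring is gone. C7-N9 breaks and N5-N8 breaks, so two ring bonds are lost, and no bond forms between atoms that were apart. N8 and N9 stay joined to each other and leave as dinitrogen, `[N:9]#[N:8]`, where N8-N9 is a triple bond. The other product, `[C:7](#[N+:4][N-:5]c1ccco1)c1ccccc1`, keeps an open chain of the three atoms C7, N4 and N5. In that chain C7-N4 is drawn as a triple bond, N4 bears a formal positive charge and N5 a formal negative one. Of the five ring bonds, then, two are lost, one departs with the dinitrogen, and two remain in the chain. The phenyl group stays on C7 and the furan ring stays on N5. Neither of these two rings has a bond on the list of those that change, so the whole event is confined to the five atoms of the central ring.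

What remains is how high the saddle point lies on this path from the closed ring to the open chain and free dinitrogen.

No structure was relaxed in a solvent: each number there rests on single points at the gas-phase geometries and is set against the gas phase; energies are electronic, at B3LYP-D3(BJ)/def2-SVP, the barrier counted from the minimum at the reactant end of the path; 0.5 kcal/mol or less counts as about the same.

For this ring opening the calculation gives a barrier of 33.0 kcal/mol in the gas phase.

With the conductor-like model, acetonitrile raises the barrier by 1.9 kcal/mol; toluene raises it by 1.1 kcal/mol.

With SMD, acetonitrile raises the barrier by 2.8 kcal/mol; toluene raises it by 1.8 kcal/mol.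

For acetonitrile SMD leaves the barrier 0.9 kcal/mol above the conductor-like model's, the larger of the two gaps between the models.

The charges are IAO charges.

The labelled atoms are C7, which bears the phenyl group, N5, which bears the furan ring, and the bare ring nitrogens N4, N8 and N9; at them C7-N9 and N5-N8 break, while C7-N4 and N8-N9 become the triple bonds drawn in the products.

Signs aside, the labelled atoms bear 0.45 e less charge at the transition state than at the reactant end of the path.

Take 100 steps computed alike whose labelled atoms bear over 0.10 e less charge, signs aside, at the transition state: acetonitrile in the conductor-like model lowers the barrier in 31 of them, leaves it about the same in 35 and raises it in 34; this step is among the 34 with the higher barrier; in SMD acetonitrile raises this step's barrier.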